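The question is to follow the step `O=C(C(F)(F)F)/[CH:8]=[S+:3]/[O-:2].C[C:6](C)=[CH:5]CC#N>>C[C:6]1(C)[O:2][S:3][C@@H:8](C(=O)C(F)(F)F)[C@H:5]1CC#N` from its reactant end to its product end, and to state where the transition state lies and how high the barrier stands.

Two new bonds have to be made, C8-C5 and O2-C6. Of the bonds already present, C8-S3 drops to a single bond and C5-C6 drops to a single bond, while S3-O2 is drawn as a single bond on both sides. In the sulfine `O=C(/[CH:8]=[S+:3]/[O-:2])C(F)(F)F`, C8 carries a hydrogen and the carbonyl group with its trifluoromethyl group, and C8 is joined to S3, which is joined to O2. In the alkene `C[C:6](C)=[CH:5]CC#N`, C6 carries two methyl groups, and C5 carries a hydrogen and the cyanomethyl group. The new bonds join the two ends of the chain C8, S3, O2 to the two alkene carbons: C8 goes to C5, and O2 goes to C6. The product `C[C:6]1(C)[O:2][S:3][C@@H:8](C(=O)C(F)(F)F)[C@H:5]1CC#N` holds a ring of five atoms, with S3 between O2 and C8 and with C5 bonded to C6.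

The step drawn here, read from left to right, is a 1,3-dipolar cycloaddition of a sulfine (a thiocarbonyl oxide) to an alkene.

This sulfine has two forms, and this step starts from the one with the larger group on carbon across from the oxygen; its barrier and reaction energy count from that form alone.

The transition state on this path is endo, with the sulfine's carbonyl group s-cis to the C8-S3 double bond, and its reacting atoms form a ring of five atoms. For the path, unless the sentence names something else, read every energy as electronic energy at B3LYP-D3(BJ)/def2-SVP in the gas phase and every barrier as measured from the complex of the two partners. For the bonds, bond orders are Wiberg bond orders in the IAO basis and charges are IAO charges.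

Look at the distances C8-C5 and O2-C6. Once 3% of the stretch of the path in which the bonds change lies behind, the electronic energy at B3LYP-D3(BJ)/def2-SVP in the gas phase has come to 6.8 kcal/mol above the complex of the two partners; C8-C5 measures 2.72 Å (bond order 0.06), O2-C6 measures 2.68 Å (0.05).

Where does the transition state lie? The transition state is reached at 47% of the stretch of the path in which the bonds change.

How high does it stand? The calculation puts there a barrier that comes to 14.1 kcal/mol above the complex of the two partners, in electronic energy at B3LYP-D3(BJ)/def2-SVP in the gas phase. Beside it stands a barrier that comes to 22.4 kcal/mol above the complex of the two partners, in electronic energy at ωB97M-V/def2-TZVP//B3LYP-D3(BJ)/def2-SVP in the gas phase.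

Is this transition state early or late? Early or late is judged here by the bond orders: on average the two forming bonds have come 34% of their way at the transition state (early under 40%, late over 60%), which makes it early; the place on the way, in per cent of the stretch, is a second measure. Along the path the bonds change in one stage.

How long are C8-C5 and O2-C6 at the next point on the far side of the transition state, and what are their bond orders? Once 51% of the stretch of the path in which the bonds change lies behind, the electronic energy at B3LYP-D3(BJ)/def2-SVP in the gas phase has come to 13.9 kcal/mol above the complex of the two partners; C8-C5 measures 2.20 Å (bond order 0.41), O2-C6 measures 2.15 Å (0.33). The path goes on beyond the point at 51% of that stretch: the energy there is still 47.5 kcal/mol above the minimum at the product end of the path. The step comes with a reaction energy of -33.6 kcal/mol between the minima at the two ends of the path, in electronic energy at B3LYP-D3(BJ)/def2-SVP in the gas phase.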